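`[cH:10]1[c:7](-[c:9]2[c:1](cc(c[cH:4]2)N2C(=O)O[C@@H](CO)C2)[F:8])[c:5]2[O:6]CC(Nc2cc1)=O`

I start with the rings. I see two benzene rings joined by a single bond, C7-C9. The ring holding C7 is fused to a six-membered lactam ring through an oxygen, O6, and a nitrogen. The ring holding C9 carries a fluorine and a five-membered oxazolidinone ring with a hydroxymethyl arm.

`[cH:10]1[c:7](-[c:9]2[c:1](cc(c[cH:4]2)N2C(=O)O[C@@H](CO)C2)[F:8])[c:5]2[O:6]CC(Nc2cc1)=O`

The moving part is the bond C7-C9, and everything else rides along. The step is a turn around the bond linking two aromatic rings, through the plane. I want the forecast first, then the numbers. The origin of the coordinates and energies is OrbMol v2 (a neural network potential).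

The forecaster saw that each ring carried only a single substituent beside the axis, and that the flat form paired oxygen O6 with H4 and fluorine F8 with H10, sparing an oxygen-to-fluorine clash. It judged both contacts tight but soft, for fluorine is small and O6 is tied back in the lactam ring with no freely rotating group. It allowed the heteroatoms some electrostatic comfort from the polarised ring hydrogens, and it credited flattening with some conjugation between the rings. The oxazolidinone and the lactam lay far off, and it gave them no direct steric role. Against plain biphenyl it rated each hydrogen contact somewhat worse, with bond angles free to splay in relief, and it put the barrier a little above the parent's. It pictured the minimum as twisted like other biaryls of this kind, slightly wider than biphenyl.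

Now I walk the path atom by atom. Next to the axis, C1 bears a fluorine, C4 bears a hydrogen, C5 belongs to a fused ring and C10 bears a hydrogen. Going through the plane brings C5 past C4 and C10 past C1. I take the torsion first. The twist about C7-C9 moves from about 50° through 1° at the transition state to about 50°. The guess for the twist at the start, 52°, lay about 2° too wide. The dihedral angle C5-C7-C9-C1 is 179° at the saddle. Next I look at the bond itself and the angle beside it. C7-C9 moves from 1.48 Å through 1.50 Å at the saddle to 1.48 Å. The angle C7-C9-C1 goes from 122° through 124° in the transition state to 122°. Then I read the contacts, oxygen first and fluorine after. At the transition state, where C5 meets C4, O6···H4 is down to 2.00 Å. Where C10 passes C1, H10···F8 closes to 1.96 Å in the transition structure.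

Now I turn to the energy. The scale is gas-phase electronic energy, from the starting minimum. The path crosses a saddle point 6.6 kcal/mol above the start. The barrier rests on a single starting conformer. On the barrier the forecaster gave 3.5 kcal/mol, which is 3.1 kcal/mol too low. I note where these energies come from. The potential stands in for ωB97M-V/def2-TZVPD. I compare the two ends last. The end minus the start is 0.5 kcal/mol, too little to call one the lower. I stop here and mark the limit of the path. Only this passage was computed, not the one that brings C5 past C1.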